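How high is the barrier when an amino group on a pyridine ring closes onto the alkyne held by a gold centre beside it? The answer begins with the structure, and the step is read from its drawing: `[Au+:1]<-1(<-[C:5](#[C:3]1C)c1cc(nc(-c2ccc(N3CCCCCC3)nc2)c1[NH2:2])C)<-[C:4]1N(c2c(C)cccc2C)C=CN1c1c(C)cccc1C>>[Au:1]([C:5]1c2c([NH2+:2][C:3]=1C)c(nc(c2)C)-c1ccc(N2CCCCCC2)nc1)<-[C:4]1N(c2c(cccc2C)C)C=CN1c1c(C)cccc1C`. A neural network potential named OrbMol v2 gave both geometries and energies. Arrows in the drawing mark ligand atoms that lend electrons to the metal, and neighbouring carbons with arrows are held side-on as one unit. Read that way, the starting form holds C5 and C3 of the alkyne together on the metal, alongside the carbene carbon C4. In the starting complex Au1 holds a dixylyl imidazolylidene carbene. The step is the attack of an ortho heteroatom on an aryl alkyne bound to gold.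

The alkyne C5-C3 joins a pyridine ring through C5, and C3 carries a methyl group. The pyridine carbon next to the one bearing C5 carries the amino group N2. The ring also bears a methyl group beside its nitrogen. On the other side of that nitrogen, at the carbon next to the amino group, sits another pyridine ring, which in turn carries a saturated azepane ring through the azepane nitrogen. The whole is a cation with one charge, computed without a counterion. As the drawing has it, C3-N2 forms, and Au1-C3 breaks. In the end form N2, C3, C5 and the pyridine carbons between them make up a new ring fused to the pyridine, N2 carries the positive charge along with its hydrogens, and Au1 sits on C5 and C4.

The drawing gives the ends of the step and leaves its course open. How far apart do N2 and C3 stand at the saddle point? How much of the contact between Au1 and C3 survives there? Does the metal travel along the alkyne towards C5, and at what angle? Does the alkyne still resemble a triple bond at the saddle point? Does the carbene stay in line with C5 across the metal?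

The forming contact opens the account. At the saddle point C3-N2 is 2.30 Å, after the step 1.51 Å. Au1-C3 moves from 2.24 Å through 2.71 Å at the saddle point to 3.07 Å. The attachment of the metal to the alkyne follows. Au1-C5 is 2.23 Å before the step, 2.08 Å in the transition state and 2.04 Å after the step. At the transition state the angle Au1-C5-C3 comes to 106°; it is 75° before the step and 130° after the step. The carbon framework of the alkyne comes next. C5-C3 passes from 1.23 Å through 1.26 Å in the transition state to 1.33 Å. The angle C4-Au1-C5 is 175° both at the transition state and after the step.

The energies complete the account. OrbMol v2 approximates ωB97M-V/def2-TZVPD; a small network taught at that level on like steps corrected the electronic energies. The electronic energies hold no zero-point energy. The measure is gas-phase electronic energy, from the starting form. The opening question finds its answer here: the step passes a saddle point 10.7 kcal/mol above the start. The path was followed from one initial conformer. The second minimum sits 11.8 kcal/mol below the first. That minimum faces a return barrier of 22.5 kcal/mol.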